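`COC(=O)C[C@H:1](C(C)C)[C:7](=O)[N:4]=[N+:3]=[N-:2]`

C1-N4 forms, C1-C7 breaks and N4-N3 breaks, all in the same step. Alongside them, C7-N4 rises to a double bond and N3-N2 rises to a triple bond. The whole change, with labels on the reacting atoms: `COC(=O)C[C@H:1](C(C)C)[C:7](=O)[N:4]=[N+:3]=[N-:2]>>COC(=O)C[C@H:1](C(C)C)[N:4]=[C:7]=O.[N:3]#[N:2]`.

Reactant: `COC(=O)C[C@@H](C(=O)N=[N+]=[N-])C(C)C`, labelled `COC(=O)C[C@H:1](C(C)C)[C:7](=O)[N:4]=[N+:3]=[N-:2]`. Reading along the chain from the left: a methyl ester group, then a methylene carbon, then C1. C1 is a saturated stereocentre with four different substituents: the methylene arm carrying the ester, one hydrogen, an isopropyl group and the carbonyl carbon C7. C7 has its double-bonded oxygen and the azide chain. Along that chain, N4 is the atom bound to C7, N3 is the middle atom with a formal positive charge, and N2 is the end atom with a formal negative charge. The molecule as a whole is neutral.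

Products: `COC(=O)C[C@@H](N=C=O)C(C)C`, labelled `COC(=O)C[C@H:1](C(C)C)[N:4]=[C:7]=O`, and molecular nitrogen, `N#N`, labelled `[N:3]#[N:2]`. The main product is an isocyanate. Its N4 stands between C1 and C7, and C7 still carries the oxygen that it had in the reactant. So the carbonyl carbon is now at the end of the chain, bound to nitrogen and oxygen and to no other carbon. C1 keeps its hydrogen, its isopropyl group and its methylene arm, and the methyl ester group comes through as drawn, with none of its bonds changing. In the drawings, N4 takes the position at C1 that C7 held, with the same handedness at that centre. N3 and N2 leave as a separate neutral molecule, which carries none of the carbon framework.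

A card of this reaction's class is counted over 34 reactions that we have computed ourselves, each with a path that joins its two ends; each is, as drawn, a Curtius rearrangement; all of them start from an acyl azide whose carbonyl carbon is bound to a saturated carbon with one hydrogen; this reaction, of which the same holds, is not among them. At ωB97M-V/def2-TZVP//B3LYP-D3(BJ)/def2-SVP in the gas phase, all energies are electronic; a barrier counts from the minimum at the reactant end of the path. The card's barriers have a median of 26.5 kcal/mol, which is the card's estimate for this reaction; eight of ten lie between 25.7 kcal/mol and 29.6 kcal/mol. How far such an estimate carries, the members show: left out in turn and given the median of the others, they are missed by 1.1 kcal/mol on the mean; for 79% of them the estimate lies within two kcal/mol. Computed for this reaction itself, the barrier is 25.8 kcal/mol. This barrier lies at the lower edge of the span in which eight of ten of the card's barriers lie. The estimate came out 0.7 kcal/mol too high, a miss about as large as the card's mean error of 1.1 kcal/mol. At the saddle point, C1-N4 measures 2.19 Å to 2.26 Å in eight of ten of the card's reactions; the estimate, their median, is 2.20 Å, the calculated length 2.19 Å, 0.01 Å apart; C1-C7 measures 1.60 Å to 1.64 Å in eight of ten of the card's reactions; the estimate, their median, is 1.60 Å, the calculated length 1.60 Å, 0.00 Å apart; N4-N3 measures 1.75 Å to 1.81 Å in eight of ten of the card's reactions; the estimate, their median, is 1.79 Å, the calculated length 1.79 Å, 0.00 Å apart. By how far its bonds have changed, this is an early transition state.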